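Student: How does the ring close when these two molecules meet, and where along the way does the energy peak?

Start at the reactant end, with both molecules still intact. One partner is `C[Si](C)(C)[C:5]#[N+:3][O-:4]`. It carries a trimethylsilyl group on C5, and C5 is drawn with a triple bond to N3, which bears a formal positive charge. N3 is bonded in turn to O4, which bears the formal negative charge. The other partner is `O=C[C:7](Cl)=[CH2:1]`. Here C7 holds a chlorine atom and an aldehyde group, and it is drawn with a double bond to the methylene carbon C1.

Now look at the product, `C[Si](C)(C)[C:5]1=[N:3][O:4][CH2:1][C@:7]1(Cl)C=O`. Two bonds form: C5-C7 is a new bond, and O4-C1 is a new bond. C5-N3 drops to a double bond, and C7-C1 drops to a single bond. The ring of the product has five members: C5, N3, O4, C1 and C7. C7 keeps its chlorine and its aldehyde group and becomes a stereocentre.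

That leaves the questions the drawings cannot settle. Does the path pass through an intermediate? Where on the path does the transition state lie? How long are the two new bonds there, and how high is the top?

Two conventions are needed for what comes next. For the bonds, bond orders are Wiberg bond orders in the IAO basis and charges are IAO charges. For the energies, energies are given in electronic energy at B3LYP-D3(BJ)/def2-SVP in the gas phase, unless something else is named, and a barrier is counted from the complex of the two partners.

As for the shape of the path, the path runs in one stage. The reacting atoms form a ring of five atoms at the saddle point, and there the aldehyde's carbonyl group is s-trans to the reacting C7-C1 double bond.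

Walk now to the top and look at the two gaps that have to close, the one between the carbons and the one between oxygen and the methylene carbon. In the calculation, at 47% of the stretch of the path in which the bonds change the electronic energy at B3LYP-D3(BJ)/def2-SVP in the gas phase is 20.8 kcal/mol above the complex of the two partners, with C5-C7 at 2.21 Å (bond order 0.32), O4-C1 at 1.97 Å (0.41). On its position, judged by how far the bond changes have come, the transition state is early.

How does each new bond pace itself along the stretch? For the carbon-carbon bond, C5-C7 reaches half of its change at 60% of the stretch of the path in which the bonds change. For the oxygen-carbon bond, O4-C1 reaches half of its change at 52% of that stretch.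

The height of the top is your second question. The path's own level gives a barrier of 20.8 kcal/mol in electronic energy above the complex of the two partners at B3LYP-D3(BJ)/def2-SVP in the gas phase. A second level, applied to the same geometries, yields a barrier of 22.1 kcal/mol in electronic energy above the complex of the two partners at ωB97M-V/def2-TZVP//B3LYP-D3(BJ)/def2-SVP in the gas phase.

Finally, go on to the product end and look again at the same two distances and at the energy beside them. The computed path shows that at 97% of the stretch of the path in which the bonds change the electronic energy at B3LYP-D3(BJ)/def2-SVP in the gas phase is 7.7 kcal/mol below the complex of the two partners, with C5-C7 at 1.67 Å (bond order 0.87), O4-C1 at 1.50 Å (0.89).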